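Take the groups at the reacting atoms of `CC(=O)/[CH:2]=[N+:7](\C)[CH2-:1].FC(F)(F)[CH:9]=[CH2:8]>>CC(=O)[C@H:2]1[N:7](C)[CH2:1][CH2:8][C@@H:9]1C(F)(F)F` as your starting point. What sits on C2? An acetyl group, one hydrogen, and a double bond to N7, the nitrogen with the formal positive charge. The carbonyl carbon of that acetyl group is bonded directly to C2, and the carbon-oxygen double bond is drawn the same on both sides of the arrow. N7 in turn bears a methyl group and C1, a methylene end with the formal negative charge. So the left-hand molecule offers a chain of three atoms, C2, N7 and C1, with the acetyl group at one end and two hydrogens at the other.

And the right-hand molecule? It is an alkene with two different ends. C9 carries a trifluoromethyl group and one hydrogen, with the carbon of that group, bearing its three fluorines, bonded directly to C9. C8 is a bare methylene end with two hydrogens.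

As drawn, from left to right, this step is a 1,3-dipolar cycloaddition of an azomethine ylide to an alkene.

What happens between the labelled atoms? Two bonds form, C2-C9 and C1-C8. Look at what these join: the carbon with the acetyl group meets the carbon with the trifluoromethyl group, and the two methylene ends meet each other. C9-C8 drops to a single bond, and so does C2-N7. The product is a five-membered ring: count N7, C1, C8, C9, C2 and back to N7. What becomes of the formal charges? The positive charge on N7 and the negative charge on C1 are both gone in the product as drawn, and N7 keeps its methyl group. In the ring, the acetyl group stands on C2 and the trifluoromethyl group on C9, two neighbouring ring atoms, and both of these carbons are drawn as stereocentres. C1 and C8 are now two methylene groups side by side. Does anything leave? No: every atom of the two molecules is found again in the product. And the shape of the transition state? The calculation has it exo, with the acetyl group's carbonyl s-cis to the C2-N7 double bond.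

At B3LYP-D3(BJ)/def2-SVP in the gas phase: electronic energies, counted from the complex of the two partners; a bond's progress is the share made of its change in Wiberg bond order between the path's two ends. The step has a barrier of 2.4 kcal/mol and a reaction energy of -46.7 kcal/mol. The saddle point in numbers: C2-C9 2.62 Å (bond order 0.19) and C1-C8 2.27 Å (bond order 0.32). At the saddle point the two forming bonds have come 22% of their way on the mean; its class, 258 steps computed alike, has a median of 27%, with eight of ten from 20% to 30%: this step lies inside that span. Cut in two at their median reaction energy, -43.0 kcal/mol, these steps stand so: the more downhill half has its saddle points at a median of 26%, the other half at 27%: within a point of each other: in this class the two halves do not part; this step is of the more downhill half. Three classes, computed alike and ordered by their median reaction energies, each with that median and, behind it, the median of how far the bonds have come at its saddle points: this step's own class, 258 steps: -43.0 kcal/mol, 27%; 97 steps of the kind a transfer of two hydrogens from an amine borane to a carbonyl group: -15.3 kcal/mol, 38%; 152 steps of the kind a [1,5]-sigmatropic shift of a silyl group around a cyclopentadiene ring: +1.4 kcal/mol, 51%. Within 7 points of the median of this step's class: there lie eight of ten or more of its steps, and so much a next step of the class has to allow for. On the same geometries the more reliable ωB97M-V/def2-TZVP gives this step a reaction energy of -56.5 kcal/mol. At ωB97M-V/def2-TZVP the median reaction energy for this step's class would be about -52 kcal/mol in place of -43.0 kcal/mol.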